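Start with me at the reactant end of the path, where you have this molecule on the board: `C=[CH:4][N:5](C)/[N:6]=[CH:9]\C`. Read it from the left. A vinyl group is attached through C4 to N5. N5 also carries a methyl group, and it is joined by a single bond to N6. N6 is double-bonded to C9, and C9 carries a methyl group and one hydrogen. You have two nitrogens side by side, then, and the vinyl group is bonded to one of them.

Now take the whole change as drawn: `C=[CH:4][N:5](C)/[N:6]=[CH:9]\C>>C=[CH:4]/[N+:6](=[CH:9]/C)[N-:5]C`. Compare the two sides atom by atom. On the right, C4 is bonded to N6, and N5 has lost its link to C4. The vinyl group has moved across to the neighbouring nitrogen, so C4-N6 forms and N5-C4 breaks in the same step. On the right, N6 carries a formal positive charge and N5 a formal negative charge, while the methyl groups stay where they were. C9-N6 is drawn as a double bond on both sides of the arrow. The two nitrogens remain joined to each other.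

To follow the path, you need two conventions. Unless something else is named, an energy here is an electronic energy at B3LYP-D3(BJ)/def2-SVP in the gas phase, and a barrier is counted from the minimum at the reactant end of the path. Also, by bond order is meant the Wiberg bond order in the IAO basis.

Now put your finger on C4 and look at its distances to N6 and N5. 2% into the stretch of the path in which the bonds change, the electronic energy at B3LYP-D3(BJ)/def2-SVP in the gas phase stands at 18.7 kcal/mol above the minimum at the reactant end of the path; C4-N6 is 2.16 Å long (bond order 0.03), N5-C4 is 1.44 Å long (1.01).

Stay with C4 as you move along. The path runs in one stage. Where does the transition state lie? The transition state lies at 72% of the stretch of the path in which the bonds change, and judged by how far the bond changes have come, the transition state is late. And how high is it? Here you get a 72.3 kcal/mol barrier in electronic energy above the minimum at the reactant end of the path at B3LYP-D3(BJ)/def2-SVP in the gas phase. Right beside it stands a 74.1 kcal/mol barrier in electronic energy above the minimum at the reactant end of the path at ωB97M-V/def2-TZVP//B3LYP-D3(BJ)/def2-SVP in the gas phase.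

Go on along the path and look at C4 once more, with N6 on one side and N5 on the other. 98% into the stretch of the path in which the bonds change, the electronic energy at B3LYP-D3(BJ)/def2-SVP in the gas phase stands at 55.9 kcal/mol above the minimum at the reactant end of the path; C4-N6 is 1.45 Å long (bond order 0.95), N5-C4 is 2.06 Å long (0.14). Note that at 98% of that stretch the path is not yet at its end: the energy there lies 30.7 kcal/mol above the minimum at the product end of the path. For this step the calculation gives a reaction energy of 25.2 kcal/mol in electronic energy between the minima at the two ends of the path at B3LYP-D3(BJ)/def2-SVP in the gas phase.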